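Drawn as `C=CO[CH:5]=[O:4].[H][H]>>C=CO[CH2:5][OH:4]`, the formyl carbon C5 bears one hydrogen, a double bond to O4 and a single bond to an oxygen that carries the vinyl group. In this step, as in every member of its class, a carbon-hydrogen bond forms, a hydrogen-oxygen bond forms, a hydrogen-hydrogen bond breaks and a carbon-oxygen double bond becomes a single bond; the members are steps that start from two molecules, all from a public data set and recomputed here. For the class it counts which bonds change and which of them share an atom, nothing else in the molecules; no member has more than 9 non-hydrogen atoms. The molecule `C=CO[CH:5]=[O:4]` is vinyl formate, and it brings two of the reacting atoms, C5 and O4. The carbon of the vinyl group bound to that oxygen lies two bonds from C5. O4 is a terminal oxygen: its one neighbour is C5, and it bears no hydrogen. The other molecule, `[H][H]`, is dihydrogen, and it brings the remaining two reacting atoms, Ha and Hb, bonded to each other and to nothing else. Every atom in the drawing is neutral, with no formal charge on either molecule. C5 and O4 are the two ends of the carbonyl group, and each end takes one hydrogen of the dihydrogen. C5-Hb forms at the carbon end and O4-Ha forms at the oxygen end. In the same step Ha-Hb breaks and C5-O4 drops to a single bond. At the saddle point the reacting atoms form a ring of four atoms, running C5, O4, Ha, Hb. Two molecules enter and one leaves: in `C=CO[CH2:5][OH:4]`, C5 is a saturated carbon with Hb as its new hydrogen, and O4 is a hydroxyl oxygen bearing Ha. Measured from the separated molecules, the two barriers share one level, B3LYP-D3(BJ)/def2-SVP, which also gave geometries and harmonic frequencies; each gas counts as ideal, 1 atm, 298.15 K; in this class two molecules meet at the saddle point. A free energy of activation holds more than the electronic barrier: the changes in zero-point energy and thermal enthalpy, and the entropy change times minus the temperature. The electronic barrier of this step, 74.0 kcal/mol, becomes 82.4 kcal/mol in free energy: the correction amounts to +8.4 kcal/mol. +8.4 kcal/mol is the entropy term by itself: where two molecules moved and turned freely, one unit does so at the saddle point, and the rest has become vibration. 44 of this class's steps give a median correction of +8.9 kcal/mol; their middle four fifths span +8.0 kcal/mol to +10.2 kcal/mol; the step told here lies inside that range. The rule to carry over: electronic barrier plus 8.9 kcal/mol gives the barrier in free energy, within 1.3 kcal/mol for at least four in five counted steps. Here: 74.0 kcal/mol plus 8.9 kcal/mol makes 82.9 kcal/mol, against 82.4 kcal/mol computed: 0.5 kcal/mol apart, inside the margin.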